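As drawn in `CC(C)[C:8](C)=[O+:7][BH3-:6]>>CC(C)[C@@H:8](C)[O:7][BH2:6]`, the reacting carbon C8 bears a methyl group and an isopropyl group, and its third neighbour is O7, joined to it by a double bond. C8 carries no hydrogen on the left of the arrow. The branching carbon of the isopropyl group stands directly next to C8 and carries two methyl groups and one hydrogen of its own. O7 has a formal positive charge and has B6 as its second neighbour. B6 has a formal negative charge and carries three hydrogens, among them the named H6. No carbon group stands on boron: O7 and the three hydrogens are its four neighbours in the reactant `[BH3-][O+]=C(C)C(C)C`. The step drawn here, read from left to right, is a hydride shift from boron to carbon in the Lewis adduct of a borane and a carbonyl compound.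

Reading the two sides of the arrow against each other, one bond forms and one breaks, and both concern H6. H6-C8 forms, a new bond between the carbon and the hydrogen that stood on boron. B6-H6 breaks. C8-O7 drops to a single bond. O7 remains attached to B6 on both sides of the arrow, and the two formal charges of the reactant are absent from the product `[BH2:6][O:7][C@H:8](C)C(C)C`. There, O7 has two single bonds, one to C8 and one to B6, and B6 has three neighbours: O7 and the two hydrogens that were never labelled. C8 now carries four different substituents, namely the former H6, O7, the methyl group and the isopropyl group, and it is drawn with a defined configuration, a feature that the reactant as drawn does not have at this atom. The methyl and isopropyl groups appear unchanged on both sides, and no bond within them changes. One molecule goes in and one comes out, with the same atoms on each side.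

The drawings state what differs between the two ends; they leave open how these changes are spaced along the path. The reacting atoms make up a chain, B6, O7 and C8, with H6 on its boron end in the reactant and on its carbon end in the product.

At B3LYP-D3(BJ)/def2-SVP in the gas phase: electronic energies, counted from the minimum at the reactant end of the path; a bond's progress is the share made of its change in Wiberg bond order between the path's two ends. 16.6 kcal/mol is the barrier, -32.0 kcal/mol the reaction energy. The saddle point in numbers: H6-C8 2.17 Å (bond order 0.04) and B6-H6 1.23 Å (bond order 0.91). 3%: so far, on the mean, the two forming and breaking bonds have come at the saddle point; over 180 steps of the class, computed alike, the median is 11%, and the middle eight tenths run from 4% to 14%: this step lies at the lower edge of that span, within a point of its end. Up to a reaction energy of -37.6 kcal/mol, their median, these steps make up the more downhill half, with saddle points at a median of 12%; the other half at 9%: 3 points apart, the more downhill half the further along, but step by step the tie is weak (a correlation of -0.23 between reaction energy and progress; short of -0.50): in this class the two halves do not part clearly; this step is of the less downhill half. Three classes computed alike, in the order of their median reaction energies, each with that median and with the median of how far the bonds have come at its saddle points: this step's class, 180 steps: -37.6 kcal/mol, 11%; a cycloreversion of a primary ozonide to a carbonyl oxide and a carbonyl compound, 32 steps: -10.1 kcal/mol, 54%; a 1,3-dipolar cycloaddition of a diazo compound to a carbonyl group, 58 steps: -9.7 kcal/mol, 43%. Eight of ten or more of the steps of this step's class keep within 7 points of its median; allow for as much on a next step of the class.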